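Start with the drawn reactant, `O[c+]1[n-][c:9](O)[cH:2][nH:3]1`. It is a five-membered ring with two nitrogens and two hydroxyl groups. C9 carries one of the hydroxyl groups and is bonded to the ring nitrogen drawn with a negative charge. Its neighbour C2 carries the hydrogen H2, and on the other side of C2 sits N3, which has a hydrogen of its own. The carbon between the two nitrogens is drawn with a positive charge and holds the other hydroxyl group.

In the product, `OC1=N[C@H:9](O)[C-:2]=[NH+:3]1`, H2 has moved over to the neighbouring carbon. The bond C2-H2 breaks and the bond C9-H2 forms. C9 now has four single bonds: to its hydroxyl group, to the former H2, to the ring nitrogen and to C2. C2 is left bare, drawn with a negative charge, next to N3, which is drawn with a positive charge. At the saddle point H2, C2 and C9 make a three-membered ring of reacting atoms, and N3 lies outside it.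

The saddle point and the minima on both sides of it were optimised at B3LYP-D3(BJ)/def2-SVP; the other levels are single points on those structures. How high is the climb for this hydrogen shift between neighbouring carbons? What do the other levels make of the same climb? How does the product end of the path stand against the reactant end?

A word on conventions: what follows is electronic energy at B3LYP-D3(BJ)/def2-SVP in the gas phase wherever nothing else is named, with each barrier counted from the minimum at the reactant end of the path.

For the climb, the barrier in electronic energy above the minimum at the reactant end of the path in the gas phase, always with the saddle point and the minima on both sides as optimised at B3LYP-D3(BJ)/def2-SVP, comes to 65.0 kcal/mol at B3LYP-D3(BJ)/def2-SVP, 63.0 kcal/mol at M06-2X/def2-TZVP and 60.5 kcal/mol at ωB97M-V/def2-TZVP.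

Now the two ends of the path. The geometry's own level yields a reaction energy of 56.4 kcal/mol in electronic energy between the minima at the two ends of the path at B3LYP-D3(BJ)/def2-SVP in the gas phase. Next in line comes a reaction energy of 53.6 kcal/mol in electronic energy between the minima at the two ends of the path at M06-2X/def2-TZVP//B3LYP-D3(BJ)/def2-SVP in the gas phase. The third level returns a reaction energy of 50.9 kcal/mol in electronic energy between the minima at the two ends of the path at ωB97M-V/def2-TZVP//B3LYP-D3(BJ)/def2-SVP in the gas phase.

That leaves the shifts of the climb against the geometry's own level, taken in the same order. For the second level, going from B3LYP-D3(BJ)/def2-SVP to M06-2X/def2-TZVP//B3LYP-D3(BJ)/def2-SVP, in electronic energy in the gas phase, lowers the barrier, counted from the minimum at the reactant end of the path, by 2.1 kcal/mol. For the third, going from B3LYP-D3(BJ)/def2-SVP to ωB97M-V/def2-TZVP//B3LYP-D3(BJ)/def2-SVP, in electronic energy in the gas phase, lowers the barrier, counted from the minimum at the reactant end of the path, by 4.6 kcal/mol.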